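The bonds to be made and broken stand in `C[C:7](=[S:5])[O:6][c:1]1ccccc1-c1ccccc1>>C[C:7]([S:5][c:1]1ccccc1-c1ccccc1)=[O:6]`: C1-S5 forms and C1-O6 breaks. The step drawn here, read from left to right, is a 1,3 shift of an aryl group from oxygen to sulfur in O-aryl thiono compounds. What does the drawing itself commit us to, ahead of any number? C1 is a carbon of a benzene ring, and the ring carbon next to it carries a phenyl group. O6 and S5 are both bonded to C7, which also bears a methyl group. C1 has to pass from O6 to S5, and both of these stay on C7. The drawing changes at C7 as well: O6-C7 rises to a double bond and C7-S5 drops to a single bond.

Three things stay open. How long are the two bonds to C1 at the saddle point? How far has each of them changed there? And which of O6 and S5 gains electrons on the way?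

Start with the geometry. The optimised structure has 2.30 Å for C1-S5 and 1.89 Å for C1-O6 at the transition state. Are those values stretched? That takes the end points: the breaking bond has a C1-O6 distance of 1.39 Å at the reactant end of the path, and the forming bond has a C1-S5 distance of 1.79 Å at the product end of the path. Lengths need a second measure beside them. Bond orders are Wiberg bond orders in the IAO basis and charges are IAO charges, at B3LYP-D3(BJ)/def2-SVP. How far has each bond travelled by that measure? C1-S5 stands at 52% of its change in bond order at the transition state, and C1-O6 stands at 56% of its change in bond order. Does that gap count for anything? C1-O6 and C1-S5 are about equally far along at the transition state. Where does the saddle point lie between the two ends? The transition state is central. Is there a stop on the way? The path runs in one stage. The two bonds at C7 need the same check. The calculation has O6-C7 with a bond order of 1.47 at the transition state and C7-S5 with a bond order of 1.39.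

Now the electrons. The reactant carries O6 with a charge of -0.28 e at the reactant end of the path and S5 with a charge of -0.14 e. Beside these stand O6 with a charge of -0.36 e at the transition state and S5 with a charge of -0.03 e.

Only now does energy enter. How high is the saddle point, and does the answer hang on the functional? The level is ωB97X-D/def2-TZVP//B3LYP-D3(BJ)/def2-SVP in the gas phase, the energies are given in enthalpy and a barrier is counted from the minimum at the reactant end of the path, unless something else is named. The barrier in enthalpy above the minimum at the reactant end of the path in the gas phase, always with the saddle point and the minima on both sides as optimised at B3LYP-D3(BJ)/def2-SVP, comes to 40.5 kcal/mol at B3LYP-D3(BJ)/def2-SVP, 40.0 kcal/mol at B3LYP-D3(BJ)/6-31G(d), 45.0 kcal/mol at M06-2X/6-311+G(d,p), 39.6 kcal/mol at PBE0-D3(BJ)/def2-TZVP and 43.0 kcal/mol at ωB97X-D/def2-TZVP. Can a continuum medium shift that height? Going from the gas phase to the SMD (solvation model based on density) continuum model of acetonitrile at B3LYP-D3(BJ)/def2-SVP, in electronic energy, moves the barrier, counted from the reactant at its lowest located minimum, by 0.0 kcal/mol: the two values count as about the same. Where does the step end? The calculation closes it with a reaction energy of -11.7 kcal/mol at ωB97X-D/def2-TZVP//B3LYP-D3(BJ)/def2-SVP in the gas phase, in enthalpy, between the minima at the two ends of the path.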